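`O=[C:9]=[CH:8]F.CC(C)C=[C:4]=[O:6]`

Fluorine and hydrogen sit on C8 of fluoroketene, `O=[C:9]=[CH:8]F`, and the neighbouring C9 is the central carbon of that ketene, carrying its oxygen. In the second ketene, `CC(C)C=[C:4]=[O:6]`, the central carbon C4 carries O6 and is double-bonded to a carbon bearing one hydrogen and an isopropyl group. Fluorine stands directly on a reacting atom, whereas the isopropyl group stands one atom away from C4. The product as drawn is `CC(C)/C=[C:4]1/[C@H:8](F)[C:9](=O)[O:6]1`. The step drawn here, read from left to right, is a [2+2] cycloaddition of two ketenes to a 4-alkylidene beta-lactone (the diketene type).

On the product side, C8-C4 is a new bond between the fluorinated carbon of one ketene and the central carbon of the other. C9-O6 closes the ring, joining the central carbon of fluoroketene to the oxygen of the second ketene. C8-C9 drops to a single bond. C4-O6 also drops to a single bond. The ring of the product has four atoms, one of them oxygen. In the product, C9 is a carbonyl carbon with an oxygen outside the ring. C8 bears fluorine and hydrogen and is drawn as a stereocentre of one configuration. C4 carries a double bond outside the ring to the carbon with the isopropyl group, and that double bond is drawn with a defined geometry.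

The energies are electronic, in the gas phase; reaction energies are differences between the separate, relaxed molecules of the two sides; the geometries come from B3LYP-D3(BJ)/def2-SVP and stay the same at both levels. From B3LYP-D3(BJ)/def2-SVP to B3LYP-D3(BJ)/def2-TZVP this step's reaction energy goes from -40.2 kcal/mol to -34.6 kcal/mol; that is a shift of +5.6 kcal/mol. Over 134 counted steps of this class, shifts run from +5.9 kcal/mol to +7.2 kcal/mol in eight cases of ten, with a median of +6.4 kcal/mol; this step, not one of those counted, lies under that span. Given a further step of the class, its reaction energy at B3LYP-D3(BJ)/def2-SVP plus 6.4 kcal/mol stands for the one at B3LYP-D3(BJ)/def2-TZVP, give or take 0.8 kcal/mol (how far that span reaches from its median); the margin tells how well the one level can stand in for the other in this class, not how accurate either is. This step by the rule: -40.2 kcal/mol plus 6.4 kcal/mol comes to -33.8 kcal/mol, against -34.6 kcal/mol at B3LYP-D3(BJ)/def2-TZVP, a gap of 0.8 kcal/mol, inside the margin; since the margin is the span's longer side, a step beyond the end nearer the median can still lie inside it. This step's reaction energy is better taken from ωB97M-V/def2-TZVP, which on the same geometries gives -40.8 kcal/mol.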